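Which bonds have to be made and broken between the labelled atoms of this reaction, `COC(=O)c1ccc(/[N:1]=[CH:5]/[C:2](C(=O)OC)=[N+:9]=[N-:6])cc1>>COC(=O)c1ccc(-[n:1]2[cH:5][c:2](C(=O)OC)[n:9][n:6]2)cc1`?

The step drawn here, read from left to right, is a ring closure of an alpha-diazoimine to a 1,2,3-triazole.

N1-N6 is the one bond to be made. It joins the imine nitrogen N1 to the terminal diazo nitrogen N6, two atoms that share no bond on the left-hand side. As drawn, the step breaks no bond outright: no pair of atoms bonded on the left stands apart on the right.

What is the molecule on each side? On the left stands an open chain. N1 is double-bonded to C5, C5 is singly bonded to C2, and C2 is the diazo carbon, double-bonded to N9, which is in turn double-bonded to N6. N9 bears a formal positive charge and N6 a formal negative one.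

On the right stands a neutral molecule with a five-membered ring of three nitrogens and two carbons. Its ring atoms, in order, are N1, C5, C2, N9 and N6.

What happens to the drawn bonds of the chain? With the ring written in alternating single and double bonds, N1-C5 and C2-N9 drop to single bonds and C5-C2 rises to a double bond. The formal charges on N9 and N6 are gone.

What sits at the reacting atoms? N1 carries a benzene ring with a methyl ester group para to the nitrogen. C5 carries one hydrogen. C2 carries a second methyl ester group.

A single level serves throughout, B3LYP-D3(BJ)/def2-SVP in the gas phase, for geometries and harmonic frequencies too; each reaction energy is the difference between the reactant and the product, each at its lowest located minimum: what the product side has, less what the reactant side has; throughout this class one molecule becomes another; 298.15 K, every species an ideal gas at 1 atm.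

A correction of +2.8 kcal/mol leads from this step's reaction energy of -13.0 kcal/mol in electronic energy to -10.2 kcal/mol in free energy.

+1.8 kcal/mol is the entropy term by itself: with the count of molecules unchanged, translation carries over and rotation nearly so; the remaining +1.0 kcal/mol of the correction comes from zero-point energy and thermal enthalpy.

Taking every class together, over 14,077 computed steps in which one molecule becomes another, none larger than 26 non-hydrogen atoms, the median correction is 0.0 kcal/mol, four in five from -1.7 kcal/mol to +2.8 kcal/mol; for any such step of a class not counted here the electronic reaction energy stands as the estimate; margin 2.8 kcal/mol.

+3.1 kcal/mol is the median correction of 92 counted steps of this one class; four in five of them lie from +2.3 kcal/mol to +3.7 kcal/mol; this step lies inside that range.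

Knowing the class sharpens the estimate: add 3.1 kcal/mol to the electronic reaction energy of a further step to reach the one in free energy, margin 0.8 kcal/mol (how far that range reaches from its median); such a margin covers the correction alone and says nothing of how accurate either reaction energy is.

Here the rule by the count of molecules leaves -13.0 kcal/mol as it stands, and the calculation gives -10.2 kcal/mol: a gap of 2.8 kcal/mol, inside that rule's margin of 2.8 kcal/mol.

By the class's rule the estimate is -13.0 kcal/mol plus 3.1 kcal/mol, or -9.9 kcal/mol: a gap of 0.3 kcal/mol to the computed -10.2 kcal/mol, inside that rule's margin of 0.8 kcal/mol; of the two the class's rule lands nearer.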